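`CC(C)(C(F)(F)F)[C:6]#[CH:9].C[S:8][OH:2]>>CC(C)(C(F)(F)F)[C:6](=[CH2:9])[S@@:8](C)=[O:2]`

`CC(C)(c1cccc(Cl)c1)[C:6]#[CH:9].C[S:8][OH:2]>>CC(C)(c1cccc(Cl)c1)[C:6](=[CH2:9])[S@@:8](C)=[O:2]`

Each of the two reactions drawn here, read from left to right, is a syn addition of a sulfenic acid to an alkyne over five centres, giving the vinyl sulfoxide.

One group is swapped, nothing else: the trifluoromethyl member has a trifluoromethyl group where the 3-chlorophenyl member has a 3-chlorophenyl ring. Note the chlorine's place on that ring, meta to the ring carbon that carries the side chain. Both alkynes are terminal. C9 is the end carbon and still holds its own hydrogen. C6 is the inner alkyne carbon, bonded to a quaternary carbon that also bears two methyl groups. The swapped group hangs on that quaternary carbon, so it isn't on a reacting atom: one carbon stands between it and C6, and none of its own bonds are touched.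

The partner is identical in both reactions, a small sulfenic acid: a methyl group on S8, S8 bonded to O2, and H2 on O2. Bond changes, same for both members: C9-H2 forms, C6-S8 forms, O2-H2 breaks. That makes two bonds formed and one broken. C9-C6, drawn triple in the alkyne, is drawn double in the product. S8 and O2 stay bonded to each other throughout; their bond, drawn single in the sulfenic acid, is drawn double in the product.

Products: each is a vinyl sulfoxide. C6 now holds S8, a sulfoxide sulfur with its methyl group and O2, alongside the quaternary carbon. C9 ends up as a terminal methylene carbon, with the former H2 as its second hydrogen.

Both members' barriers are counted from the separated molecules; both kinds of energy are computed on one set of geometries, optimised at B3LYP-D3(BJ)/def2-SVP, with the harmonic frequencies from there; every barrier below is computed at B3LYP-D3(BJ)/def2-SVP in the gas phase; two barriers that lie 1.0 kcal/mol or less apart count as too close to call; the zero-point-corrected energy is the electronic energy plus the zero-point energy of the harmonic vibrations.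

The trifluoromethyl member comes to a barrier of 6.9 kcal/mol in electronic energy, the 3-chlorophenyl member to one of 3.2 kcal/mol: the two lie 3.7 kcal/mol apart, and the 3-chlorophenyl member has the lower barrier.

In the zero-point-corrected energy the barrier is 5.5 kcal/mol for the trifluoromethyl member and 2.1 kcal/mol for the 3-chlorophenyl member; the gap is 3.4 kcal/mol, and the lower barrier is the 3-chlorophenyl member's.

Between electronic energy and the zero-point-corrected energy the two barriers move by -1.4 kcal/mol (the trifluoromethyl member) and -1.1 kcal/mol (the 3-chlorophenyl member); taken as the 3-chlorophenyl member's barrier less the trifluoromethyl member's, the gap is -3.7 kcal/mol in electronic energy and -3.4 kcal/mol in the zero-point-corrected energy, a move of 0.3 kcal/mol.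

Taking the counted pairs of the class together, 208 pairs of 166 reactions, the median size of a barrier's move is 1.3 kcal/mol, that of a gap's move 0.2 kcal/mol; 0.4 kcal/mol or less is the move of eight gaps in ten; of the 96 pairs whose gap is called in electronic energy, the order in the zero-point-corrected energy is the same in 91, the reverse in none and too close to call in 5; this pair is among those counted.

With a further pair of the class in view, the gap in electronic energy carries over to the zero-point-corrected energy as it is, within 0.4 kcal/mol in eight cases of ten; a barrier by itself moves by 1.3 kcal/mol in the median, at least twice as far as a gap (0.2 kcal/mol); these numbers leave aside how near the harmonic treatment comes to the truth.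

Worked on this pair: a move of 0.3 kcal/mol, within the allowance of 0.4 kcal/mol; and the order stands: the lower barrier is the 3-chlorophenyl member's in electronic energy and in the zero-point-corrected energy.

How often such an estimate holds was counted on some computed cases of the class; for further cases it may hold less often.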